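`C[N:1]([C:8](c1ccco1)=[O:6])[Si:3](C)(C)C>>C/[N:1]=[C:8](\c1ccco1)[O:6][Si:3](C)(C)C`

`C[N:1]([CH:8]=[O:6])[Si:3](C)(C)C>>C/[N:1]=[CH:8]/[O:6][Si:3](C)(C)C`

Read from left to right, both reactions drawn here are of one class: each is a 1,3-shift of a silyl group from nitrogen to oxygen.

Same in both: a tertiary amide whose nitrogen, N1, carries a methyl group and a trimethylsilyl group, with silicon labelled Si3. The carbonyl carbon C8 is singly bonded to N1 and double-bonded to O6. The bond changes are identical across the pair. Si3-O6 forms and Si3-N1 breaks, so the silyl group ends up on the carbonyl oxygen. In the drawings, N1-C8 rises to a double bond and C8-O6 drops to a single bond.

The one thing changed is the group on C8: a 2-furyl group in the 2-furyl member, a plain hydrogen in the hydrogen member, whose reactant is therefore a formamide. The 2-furyl group is a five-membered ring of four carbons and one oxygen. It is attached through the ring carbon next to the ring oxygen. Note for later: the varied group sits directly on C8, the carbon bonded to both N1 and O6, and one bond away from each of them.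

Each product is a silyl imidate, with the methyl group on N1 and the trimethylsilyl group on O6; C8 still carries the 2-furyl group in one and the hydrogen in the other.

Both kinds of energy are computed on one set of geometries, optimised at B3LYP-D3(BJ)/def2-SVP, with the harmonic frequencies from there; no lower barrier is named where the two lie within 1.0 kcal/mol; the zero of both barriers is the reactant at its lowest located minimum; the barriers are given at B3LYP-D3(BJ)/def2-SVP, in the gas phase, all of them; 298.15 K and 1 atm, ideal gas, are the conditions of the free energies.

For the 2-furyl member the barrier in electronic energy is 16.4 kcal/mol, for the hydrogen member it is 21.4 kcal/mol; the gap is 5.0 kcal/mol, and the lower barrier is the 2-furyl member's.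

The 2-furyl member comes to a barrier of 16.1 kcal/mol in free energy, the hydrogen member to one of 21.2 kcal/mol, a gap of 5.1 kcal/mol with the 2-furyl member as the lower.

Between electronic energy and free energy the two barriers move by -0.3 kcal/mol (the 2-furyl member) and -0.2 kcal/mol (the hydrogen member): the gap (the hydrogen member's barrier less the 2-furyl member's) goes from +5.0 kcal/mol to +5.1 kcal/mol and so moves by 0.1 kcal/mol.

With 236 pairs of 163 reactions of this class counted, by size, the median move is 0.6 kcal/mol for a barrier and 0.5 kcal/mol for a gap, and eight gaps of ten move by 1.2 kcal/mol or less; taken over the 158 pairs whose gap is called in electronic energy: the same order in free energy in 127, the other order in 2, too close to call in 29; this pair is one of those counted.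

Where a further pair of the class comes in, the gap in electronic energy stands for the gap in free energy, give or take 1.2 kcal/mol in eight cases of ten; a single barrier moves further, though by less than twice as much: 0.6 kcal/mol in the median against 0.5 kcal/mol; none of these numbers says how accurate the harmonic treatment is.

With 0.1 kcal/mol, the move of this pair's gap lies within the allowance of 1.2 kcal/mol; the 2-furyl member has the lower barrier in electronic energy and in free energy alike: the order holds.

How often such an estimate holds was counted on some computed cases of the class; for further cases it may hold less often.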